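`CS[C:3]([S:5][CH2:4][CH:9]=[CH2:2])=[CH2:1]`

A: One group differs, the one on C3. The methylthio member, `[CH2:2]=[CH:9][CH2:4][S:5][C:3](=[CH2:1])SC`, carries a methylthio group on that atom, and the methoxy member, `C=CCSC(=C)OC`, carries a methoxy group there. The rest of the two molecules is identical.

B: Where does C3 stand relative to the reacting atoms?

A: Among them. The methylthio step is `CS[C:3]([S:5][CH2:4][CH:9]=[CH2:2])=[CH2:1]>>CS[C:3](=[S:5])[CH2:1][CH2:2][CH:9]=[CH2:4]`, and the methoxy step has the same labels. C1-C2 forms and S5-C4 breaks. The reacting atoms form a ring of six atoms at the transition state, a chair in both members. C3 gains no atom and loses none, yet two of its bonds change: C3-S5 rises to a double bond and C1-C3 drops to a single bond. At the far end of the ring, C4-C9 rises to a double bond and C9-C2 drops to a single bond. The varied group therefore sits directly on a reacting atom.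

B: Then the questions are these. What does the swap do to the barrier? Does it touch the forming bond, the breaking bond, or both? What happens to the charges on the atoms around C3? And where does each step end?

A: Take the barrier, and the convention for energies with it: unless something else is named, an energy here is an electronic energy at ωB97M-V/def2-TZVP on geometries from B3LYP-D3(BJ)/def2-SVP in the gas phase, and a barrier is counted from the reactant at its lowest located minimum. The methylthio member has a barrier for the methylthio member of 22.7 kcal/mol in electronic energy above the reactant at its lowest located minimum at ωB97M-V/def2-TZVP//B3LYP-D3(BJ)/def2-SVP in the gas phase. The methoxy member has a barrier for the methoxy member of 23.7 kcal/mol in electronic energy above the reactant at its lowest located minimum at ωB97M-V/def2-TZVP//B3LYP-D3(BJ)/def2-SVP in the gas phase. Side by side, the barrier in electronic energy above the reactant at its lowest located minimum at ωB97M-V/def2-TZVP//B3LYP-D3(BJ)/def2-SVP in the gas phase of the methoxy member lies 1.1 kcal/mol above that of the methylthio member.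

B: Now the transition states. C1 is bonded to C3, and C1 is one end of the forming bond. How long is C1-C2 in each member?

A: In the optimised structures, C1-C2 at the transition state of the methoxy member, 2.25 Å, is longer than that bond at the transition state of the methylthio member, 2.19 Å.

B: S5 is bonded to C3 as well, and S5 is one end of the breaking bond. What about S5-C4, and the charges?

A: Bond orders are Wiberg bond orders in the IAO basis and charges are IAO charges, at B3LYP-D3(BJ)/def2-SVP. For the atoms at the far end of the ring and for the breaking bond, the two members are about the same in the S5-C4 distance, the charge on C4 and the charge on C2, all at the transition state.

B: That leaves the two neighbours of C3. What charges do they carry?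

A: At C1, the charge on C1 at the transition state of the methylthio member, -0.26 e, is more positive than that at the transition state of the methoxy member, -0.29 e. At S5, the charge on S5 at the transition state of the methylthio member, -0.03 e, is more positive than that at the transition state of the methoxy member, -0.07 e.

B: Where on the path do these saddle points stand?

A: In the calculation, the transition state is central in both members.

B: And where do the steps end, at `C=CCCC(=S)SC` and `C=CCCC(=S)OC`?

A: For the two products, the reaction energy in electronic energy between the separate, relaxed molecules of the two sides at ωB97M-V/def2-TZVP//B3LYP-D3(BJ)/def2-SVP in the gas phase for the methylthio member, -12.3 kcal/mol, is higher than that for the methoxy member, -16.3 kcal/mol.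

B: What do the barriers look like with the method that supplied the geometries?

A: Computed that way, the barrier in electronic energy above the reactant at its lowest located minimum at B3LYP-D3(BJ)/def2-SVP in the gas phase for the methylthio member, 16.2 kcal/mol, and that for the methoxy member, 16.7 kcal/mol, are about the same.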